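`C[C@@]1(S(C)(=O)=O)C[C@@H:7]2[N:8]=[N:2][C@@:4]1(C)[N:5]=[N:6]2>>C[C@@]1(S(C)(=O)=O)C[CH:7]=[N:8][N:2]=[C:4]1C.[N:6]#[N:5]`

`CC1(C)C[C@H:7]2[N:8]=[N:2][C@:4]1(C)[N:5]=[N:6]2>>CC1(C)C[CH:7]=[N:8][N:2]=[C:4]1C.[N:6]#[N:5]`

As drawn, from left to right, either reaction is a retro-Diels-Alder loss of dinitrogen from the bridged adduct of an azine and an alkene or allene.

The single change between the two structures lies on one ring carbon, a quaternary carbon bonded directly to C4: it holds a methyl group in both molecules, and its other substituent is a methylsulfonyl group in the methylsulfonyl member and a methyl group in the methyl member. The rest of the skeleton is the same in both. Each molecule is a bicycle with two bridgehead carbons: C4, which bears a methyl group, and C7, which bears a hydrogen. Three bridges of two atoms join them: the doubly bonded pair N2 and N8, the doubly bonded pair N5 and N6, and a carbon bridge made up of the quaternary carbon and a methylene group attached to C7. In both reactions C4-N5 breaks and N6-C7 breaks, while no new bond joins atoms that were apart. C4-N2 rises to a double bond, C7-N8 rises to a double bond, N8-N2 drops to a single bond and N5-N6 rises to a triple bond. The changed group thus stands next to C4 and further off from C7, with the methylene group between them. The products are dinitrogen and a cyclic azine. The ring of that azine has six members, four carbons and two nitrogens, and its quaternary carbon still holds both substituents.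

All barriers here are electronic energies from one level, B3LYP-D3(BJ)/def2-SVP; gaps of 1.0 kcal/mol or less are left uncalled; a barrier means, for both members, the height above the reactant at its lowest located minimum; no structure is optimised anew in the solvent model: the geometries are the gas-phase ones. In the gas phase the barrier is 7.3 kcal/mol for the methylsulfonyl member and 9.8 kcal/mol for the methyl member; the methylsulfonyl member's is the lower by 2.5 kcal/mol. In a conductor-like polarizable continuum model of toluene one finds a barrier of 7.5 kcal/mol for the methylsulfonyl member and of 9.8 kcal/mol for the methyl member; between the two lies a gap of 2.3 kcal/mol, the methylsulfonyl member being the lower. The methylsulfonyl member's barrier moves by +0.2 kcal/mol from the gas phase to the conductor-like model of toluene, the methyl member's by 0.0 kcal/mol; the gap, the methyl member's barrier less the methylsulfonyl member's, goes from +2.5 kcal/mol to +2.3 kcal/mol: a move of 0.2 kcal/mol. Across 416 counted pairs of 385 reactions in this class, the same change of medium moves a barrier by 1.0 kcal/mol in the median and a pair's gap by 0.1 kcal/mol, sizes without sign; eight of ten gaps move by 0.2 kcal/mol or less; the order that is called in the gas phase, in 71 pairs, stands in the conductor-like model of toluene in 58, is turned round in none and is too close to call in 13; the class's count takes in this pair too. Where a further pair of the class comes in, carry the gap over from the gas phase to the conductor-like model of toluene unchanged and allow 0.2 kcal/mol, which covers eight cases of ten; against a gap's 0.1 kcal/mol, a barrier's own median move is 1.0 kcal/mol: twice as much or more; the 0.2 kcal/mol comes from the spread of the gaps' moves and says nothing of the error of the continuum model. Worked on this pair: a move of 0.2 kcal/mol, within the allowance of 0.2 kcal/mol; and the order stands: the lower barrier is the methylsulfonyl member's in the gas phase and in the conductor-like model of toluene.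

How often such an estimate holds was counted on some computed cases of the class; for further cases it may hold less often.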